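The question is what path the step `CC(=O)OC[C:8]#[C:2][C@@H:3](C)[O:1][CH:4]=[CH2:6]>>CC(=O)OC[C:8]([CH2:6][CH:4]=[O:1])=[C:2]=[CH:3]C` follows, how high its barrier is, and where along the way the bonds change.

C3 carries a methyl group and a hydrogen, and it is bonded to O1 and to the alkyne carbon C2. O1 bears the vinyl group made up of C4 and C6, with C6 as its terminal carbon. The other alkyne carbon, C8, carries the acetoxymethyl group. C6-C8 forms and O1-C3 breaks. C4-O1 rises to a double bond, C6-C4 drops to a single bond, C2-C8 drops from a triple to a double bond, and C3-C2 gains double-bond character. The atoms O1, C4, C6, C8, C2 and C3 form a ring of six atoms in the transition state.

As drawn, from left to right, this step is a propargyl Claisen-type [3,3]-sigmatropic rearrangement to an allene. In the computed transition state, the group on the carbon losing its bond to oxygen is pseudo-equatorial: seen along the breaking bond, it lies farther than that carbon's hydrogen from the carbon beyond the oxygen; the pseudo-axial arrangement was not computed, so this barrier is that of the pseudo-equatorial arrangement alone and is not shown to be the reaction's lowest.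

The forecaster reasoned that this thermally allowed cyclic step should pass through a single transition state with no intermediate, so it expected one stage. The methyl group on C3 should stabilise partial positive character at the carbon losing oxygen, and O1 should gather the negative character. The forecaster concluded that O1-C3 cleavage should lead C6-C8 formation at the saddle point. Bending the alkyne toward C6 should raise the barrier a little, and the barrier was expected to lie in the region of uncatalysed aliphatic rearrangements of this family. The forecaster judged that both partial bonds should be present in an exothermic step of this type, so the transition state should be central.

Unless something else is named, an energy here is an electronic energy at B3LYP-D3(BJ)/def2-SVP in the gas phase, and a barrier is counted from the minimum at the reactant end of the path. Bond orders are Wiberg bond orders in the IAO basis.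

The two bonds to watch are C6-C8 and O1-C3: at 2% of the stretch of the path in which the bonds change the electronic energy at B3LYP-D3(BJ)/def2-SVP in the gas phase is 13.3 kcal/mol above the minimum at the reactant end of the path, with C6-C8 at 2.64 Å (bond order 0.04), O1-C3 at 1.48 Å (0.86).

Where does the transition state lie? The transition state lies at 39% of the stretch of the path in which the bonds change. The blind forecast that the transition state would be central does not hold: the two forming and breaking bonds have made 38% of their change in bond order at the transition state, on average: by that measure (under 40% early, over 60% late) it is early; where it lies on the way, in per cent of the stretch, is another measure.

How high is the saddle point? The calculation gives a barrier in electronic energy above the minimum at the reactant end of the path at ωB97M-V/def2-TZVP//B3LYP-D3(BJ)/def2-SVP in the gas phase that comes to 29.1 kcal/mol. Beside it stands a barrier in electronic energy above the minimum at the reactant end of the path at B3LYP-D3(BJ)/def2-SVP in the gas phase that comes to 23.9 kcal/mol. The blind forecast of 30.0 kcal/mol for the barrier in electronic energy above the minimum at the reactant end of the path at B3LYP-D3(BJ)/def2-SVP in the gas phase came out 6.1 kcal/mol too high.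

In what sequence do the two bonds change? C6-C8 reaches half of its change at 51% of the stretch of the path in which the bonds change, and O1-C3 reaches half of its change at 42% of that stretch. The blind forecast that O1-C3 would change before C6-C8 along the path has the numbers leaning in its favour: they put O1-C3 ahead, though not by enough on every measure for a firm call. On the course of the path as a whole, the forecast that the path would run in one stage holds: along the path the bonds change in one stage.

Past the saddle point, C6-C8 and O1-C3 come into view once more: at 49% of the stretch of the path in which the bonds change the electronic energy at B3LYP-D3(BJ)/def2-SVP in the gas phase is 22.1 kcal/mol above the minimum at the reactant end of the path, with C6-C8 at 2.11 Å (bond order 0.45), O1-C3 at 1.90 Å (0.36).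

At 49% of that stretch the path is not yet at its end: the energy there lies 45.3 kcal/mol above the minimum at the product end of the path. The step has a reaction energy in electronic energy between the minima at the two ends of the path at B3LYP-D3(BJ)/def2-SVP in the gas phase that comes to -23.2 kcal/mol.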